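A: Start with the drawing: `C[c:2]1[n:7][n:3][n:6](-c2ccccc2Cl)[n:1]1>>C[C:2]#[N+:1][N-:6]c1ccccc1Cl.[N:7]#[N:3]`. The five-membered ring runs C2, N7, N3, N6, N1 and back to C2, with a methyl group on C2 and a 2-chlorophenyl group on N6.

B: And the partner?

A: The partner is `COc1ccc(-[n:6]2[n:3][n:7][c:2](C)[n:1]2)cc1`, the same ring and the same methyl group, with a 4-methoxyphenyl group on N6.

B: Where does that group stand relative to the bonds that change?

A: Directly on an atom that loses a bond. C2-N7 breaks and N6-N3 breaks, N3 and N7 leave as dinitrogen, and N6 stays bonded to N1 in the open chain. The drawn product has a formal minus charge on N6 and a formal plus charge on N1. The chlorine stands on the ring carbon next to the one bonded to N6, and the methoxy oxygen stands on the ring carbon opposite it.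

B: What would one expect from the structures alone?

A: The forecaster reasoned that N6 would take on anionic character as the ring opens. It expected the methoxy oxygen to push electron density toward N6 and work against that charge. The forecaster argued that the chlorine would withdraw electron density and help hold the charge. It reasoned that the ortho chlorine would twist the aryl group out of the plane of the five-membered ring and push the reactant up in energy. That push should be released as the ring opens. The forecaster concluded that the 2-chlorophenyl member would have the lower barrier and gave a figure for the gap. Unless the sentence names something else, read every energy as electronic energy at ωB97M-V/def2-TZVP on geometries from B3LYP-D3(BJ)/def2-SVP in the gas phase and every barrier as measured from the minimum at the reactant end of the path. On the ordering of the two members, the blind forecast that the 2-chlorophenyl member would have the lower barrier holds: the barrier in electronic energy above the minimum at the reactant end of the path at ωB97M-V/def2-TZVP//B3LYP-D3(BJ)/def2-SVP in the gas phase for the 4-methoxyphenyl member, 47.9 kcal/mol, is higher than that for the 2-chlorophenyl member, 44.7 kcal/mol. The blind forecast of 1.5 kcal/mol for the gap by which the 2-chlorophenyl member would lie below the other, both barriers taken in electronic energy above the minimum at the reactant end of the path at ωB97M-V/def2-TZVP//B3LYP-D3(BJ)/def2-SVP in the gas phase, came out 1.7 kcal/mol too small, which counts as a hit.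

B: From one member to the other, what does the change on N6 do?

A: The barrier in electronic energy above the minimum at the reactant end of the path at ωB97M-V/def2-TZVP//B3LYP-D3(BJ)/def2-SVP in the gas phase of the 4-methoxyphenyl member lies 3.2 kcal/mol above that of the 2-chlorophenyl member.

B: Now the transition states. How far has N6-N3 come in each member, how far C2-N7, and what charges sit on C2, N6, N3 and N7?

A: By bond order is meant the Wiberg bond order in the IAO basis, by charge the IAO charge, at B3LYP-D3(BJ)/def2-SVP. The two members are about the same in the share of its change in bond order that C2-N7 has made, the share of its change in bond order that N6-N3 has made, the charge on C2, the charge on N6, the charge on N3 and the charge on N7, all at the transition state.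

B: Where along the path do the saddle points sit?

A: In the calculation, the transition state is late in both members.

B: And where does the step end?

A: For the open chain plus dinitrogen, the reaction energy in electronic energy between the minima at the two ends of the path at ωB97M-V/def2-TZVP//B3LYP-D3(BJ)/def2-SVP in the gas phase for the 4-methoxyphenyl member, 22.4 kcal/mol, is higher than that for the 2-chlorophenyl member, 18.1 kcal/mol.

B: How far do the barriers hang on the method?

A: The 2-chlorophenyl member also shows a barrier for the 2-chlorophenyl member of 35.5 kcal/mol in electronic energy above the minimum at the reactant end of the path at B3LYP-D3(BJ)/def2-SVP in the gas phase. Beside it stands a barrier for the 4-methoxyphenyl member of 40.1 kcal/mol in electronic energy above the minimum at the reactant end of the path at B3LYP-D3(BJ)/def2-SVP in the gas phase.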